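How far along its path does the saddle point of this step lie, `COC(=O)[N-:5][N+:2](C)=[CH2:9].O=C[CH:8]=[CH2:1]>>COC(=O)[N:5]1[N:2](C)[CH2:9][CH2:1][C@@H:8]1C=O`, and where does that stand among steps of its kind?

Start with what each reacting atom carries as drawn. In the azomethine imine `COC(=O)[N-:5][N+:2](C)=[CH2:9]`, N5 bears a formal negative charge and a methoxycarbonyl group. Its neighbour N2 bears a formal positive charge and a methyl group, and it is doubly bonded to C9. C9 is a methylene end, with two hydrogens and no other substituent. In the alkene `O=C[CH:8]=[CH2:1]`, C1 is also a methylene end, with two hydrogens and nothing else. C8, the other alkene carbon, carries one hydrogen and a formyl group, and the carbon of that group is bonded directly to the reacting atom. Of the four atoms that meet, then, two carry only hydrogens, C9 and C1, and two carry a group: N5 its methoxycarbonyl group and C8 its formyl group.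

As drawn, from left to right, this step is a 1,3-dipolar cycloaddition of an azomethine imine to an alkene.

Now follow the atoms. The azomethine imine offers the chain N5, N2, C9, and the alkene offers C8 and C1. C9 meets C1, and a new bond forms there. N5 meets C8, and a new bond forms there as well. Those are the two bonds that form. C9-N2 drops to a single bond, and C1-C8 drops to a single bond. The formal charges on N5 and N2 are gone in the product `COC(=O)[N:5]1[N:2](C)[CH2:9][CH2:1][C@@H:8]1C=O`. Read round that product and you pass N5, N2, C9, C1 and C8, then return to N5: five atoms, so it is a five-membered ring with two adjacent nitrogens. N2 keeps its methyl group, N5 keeps its methoxycarbonyl group, and C8 keeps its formyl group and its one hydrogen, all as substituents on the ring. C8 is a stereocentre in the product as drawn. C9 and C1 each hold two hydrogens on both sides of the arrow, and in the product they are adjacent ring methylene groups. The carbon-oxygen double bond of the formyl group is drawn the same on both sides, and the methoxycarbonyl group is too. C9-C1 and N5-C8 form in the same step, through a transition state of endo shape, with the formyl group's carbonyl s-cis to the C1-C8 double bond.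

Counted from the complex of the two partners, the energies are electronic, at B3LYP-D3(BJ)/def2-SVP in the gas phase; how far a bond has come is measured by the share made of its change in Wiberg bond order from end to end of the path. This step's barrier is 4.8 kcal/mol and its reaction energy -36.9 kcal/mol. The saddle point in numbers: C9-C1 2.14 Å (bond order 0.40) and N5-C8 2.41 Å (bond order 0.19). 28%: so far, on the mean, the two forming bonds have come at the saddle point; over 120 steps of the class, computed alike, the median is 31%, and the middle eight tenths run from 27% to 34%: this step lies at the lower edge of that span, within a point of its end. These steps split at their median reaction energy, -37.5 kcal/mol: the more downhill half has its saddle points at a median of 31%, the other half at 32%: within a point of each other: in this class the two halves do not part; this step is of the less downhill half. Three classes, computed alike and ordered by their median reaction energies, each with that median and, behind it, the median of how far the bonds have come at its saddle points: this step's class, 120 steps: -37.5 kcal/mol, 31%; a 1,3-dipolar cycloaddition of an azide to an alkene, 434 steps: -21.0 kcal/mol, 35%; a loss of dihydrogen from a five-membered ring (a 1,4-elimination across the ring), 128 steps: +10.1 kcal/mol, 47%. Within 4 points of the median of this step's class: there lie eight of ten or more of its steps, and so much a next step of the class has to allow for.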